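In the dipole `O=C1CC/[N+:1](=[CH:9]/C2CC2)[N-:2]1` a cyclopropyl group sits on C9, the carbon doubly bonded to the cationic N1, and the anionic N2 is bonded to the carbonyl carbon of the five-membered ring. In the partner `N#CC[N:3]=[CH2:8]` a cyanomethyl group sits on N3, and C8 carries two hydrogens. The step as drawn is `O=C1CC/[N+:1](=[CH:9]/C2CC2)[N-:2]1.N#CC[N:3]=[CH2:8]>>N#CC[N:3]1[C@H:9](C2CC2)[N:1]2CCC(=O)[N:2]2[CH2:8]1`. The step drawn here, read from left to right, is a 1,3-dipolar cycloaddition of an azomethine imine to an imine. Two bonds form, C9-N3 and N2-C8. C9-N1 drops to a single bond, and N3-C8 drops to a single bond. The product holds two five-membered rings that share the nitrogen-nitrogen bond.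

The saddle point and the minima on both sides were optimised at B3LYP-D3(BJ)/def2-SVP, and the saddle point located there is exo. Every other level discussed here is a single point on those geometries. How high is the barrier, what is the reaction energy, and how far do these numbers differ from level to level? Unless the sentence names something else, read every energy as electronic energy at B3LYP-D3(BJ)/def2-SVP in the gas phase and every barrier as measured from the separated molecules.

The reference for this comparison is a barrier of 8.3 kcal/mol in electronic energy above the separated molecules at B3LYP-D3(BJ)/def2-SVP in the gas phase. For the step as a whole, the optimisation level has a reaction energy that comes to -33.3 kcal/mol in electronic energy between the separate, relaxed molecules of the two sides at B3LYP-D3(BJ)/def2-SVP in the gas phase.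

The first single point carries the same functional name with another basis set, and it gives a barrier of 19.0 kcal/mol in electronic energy above the separated molecules at B3LYP/6-31G(d)//B3LYP-D3(BJ)/def2-SVP in the gas phase. The two sides of the step stand at a reaction energy that comes to -21.7 kcal/mol in electronic energy between the separate, relaxed molecules of the two sides at B3LYP/6-31G(d)//B3LYP-D3(BJ)/def2-SVP in the gas phase. As for the shift, set against B3LYP-D3(BJ)/def2-SVP, B3LYP/6-31G(d)//B3LYP-D3(BJ)/def2-SVP raises the barrier, counted from the separated molecules, by 10.7 kcal/mol; both barriers are in electronic energy in the gas phase.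

The next functional enters first with the basis set of the optimisation. The calculation there arrives at a barrier of 6.2 kcal/mol in electronic energy above the separated molecules at PBE0-D3(BJ)/def2-SVP//B3LYP-D3(BJ)/def2-SVP in the gas phase. The whole step comes out with a reaction energy that comes to -42.4 kcal/mol in electronic energy between the separate, relaxed molecules of the two sides at PBE0-D3(BJ)/def2-SVP//B3LYP-D3(BJ)/def2-SVP in the gas phase. Here the shift is plain: set against B3LYP-D3(BJ)/def2-SVP, PBE0-D3(BJ)/def2-SVP//B3LYP-D3(BJ)/def2-SVP lowers the barrier, counted from the separated molecules, by 2.1 kcal/mol; both barriers are in electronic energy in the gas phase.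

Keeping that functional and taking the second Ahlrichs-type basis set of the series, the saddle point stands at a barrier of 10.6 kcal/mol in electronic energy above the separated molecules at PBE0-D3(BJ)/def2-TZVP//B3LYP-D3(BJ)/def2-SVP in the gas phase. Its two end points are separated by a reaction energy that comes to -35.0 kcal/mol in electronic energy between the separate, relaxed molecules of the two sides at PBE0-D3(BJ)/def2-TZVP//B3LYP-D3(BJ)/def2-SVP in the gas phase. Counted against the reference, set against B3LYP-D3(BJ)/def2-SVP, PBE0-D3(BJ)/def2-TZVP//B3LYP-D3(BJ)/def2-SVP raises the barrier, counted from the separated molecules, by 2.3 kcal/mol; both barriers are in electronic energy in the gas phase.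

Two further levels remain, and both use that same basis set. One of them yields a barrier of 12.7 kcal/mol in electronic energy above the separated molecules at M06-2X/def2-TZVP//B3LYP-D3(BJ)/def2-SVP in the gas phase. Its account of the whole step is a reaction energy that comes to -33.2 kcal/mol in electronic energy between the separate, relaxed molecules of the two sides at M06-2X/def2-TZVP//B3LYP-D3(BJ)/def2-SVP in the gas phase. In terms of the shift, set against B3LYP-D3(BJ)/def2-SVP, M06-2X/def2-TZVP//B3LYP-D3(BJ)/def2-SVP raises the barrier, counted from the separated molecules, by 4.4 kcal/mol; both barriers are in electronic energy in the gas phase.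

The last level has a barrier of 11.2 kcal/mol in electronic energy above the separated molecules at ωB97M-V/def2-TZVP//B3LYP-D3(BJ)/def2-SVP in the gas phase. For the step as a whole it has a reaction energy that comes to -35.6 kcal/mol in electronic energy between the separate, relaxed molecules of the two sides at ωB97M-V/def2-TZVP//B3LYP-D3(BJ)/def2-SVP in the gas phase. The final shift closes the series: set against B3LYP-D3(BJ)/def2-SVP, ωB97M-V/def2-TZVP//B3LYP-D3(BJ)/def2-SVP raises the barrier, counted from the separated molecules, by 2.9 kcal/mol; both barriers are in electronic energy in the gas phase.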